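What happens to the atoms when these two molecules react, and how high is the barrier on the way?

Let us begin at the reactant end of the path, with the two structures side by side, and read them slowly. Here is the reaction as drawn: `CC(=O)/[CH:4]=[N+:2](/C)[O-:3].CC(=O)OCC[C:8]#[CH:5]>>CC(=O)OCC[C:8]1=[CH:5][O:3][N:2](C)[C@H:4]1C(C)=O`.

The first partner, on the left, has C4 joined by a double bond to N2. C4 also carries a hydrogen and an acetyl group. N2 carries a methyl group and a formal positive charge, and its other neighbour, O3, carries the formal negative charge. The second partner is a chain with a triple bond at its end: C8 and C5 share that triple bond, C5 carries a hydrogen, and C8 is linked through two methylene groups to the oxygen of an acetate ester.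

The step drawn here, read from left to right, is a 1,3-dipolar cycloaddition of a nitrone to an alkyne.

Now compare the two sides of the arrow. On the right, C4 and C8 are bonded, and so are O3 and C5. Two bonds form, C4-C8 and O3-C5. The drawn product holds a ring of five atoms. C4-N2 drops to a single bond. In the drawing, C8-C5 is a double bond on the right, and the formal charges on N2 and O3 are gone. The acetyl group on C4 and the ester chain on C8 are drawn unchanged.

To follow this along the path, two conventions come in here: here the level is B3LYP-D3(BJ)/def2-SVP in the gas phase, energies are told in electronic energy and a barrier is measured from the complex of the two partners, save where something else is named. Likewise, charges are IAO charges and bond orders are Wiberg bond orders in the IAO basis.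

Take the pairs C4 with C8 and O3 with C5 on the climb: 26% into the stretch of the path in which the bonds change, the electronic energy at B3LYP-D3(BJ)/def2-SVP in the gas phase stands at 15.1 kcal/mol above the complex of the two partners; C4-C8 is 2.47 Å long (bond order 0.14), O3-C5 is 2.18 Å long (0.20).

Where on the path does the transition state lie? The transition state is reached at 43% of the stretch of the path in which the bonds change.

How high does it stand? The calculation arrives at a barrier that comes to 18.2 kcal/mol above the complex of the two partners, in electronic energy at B3LYP-D3(BJ)/def2-SVP in the gas phase. Beside it stands a barrier that comes to 20.2 kcal/mol above the complex of the two partners, in electronic energy at ωB97M-V/def2-TZVP//B3LYP-D3(BJ)/def2-SVP in the gas phase.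

How far have the two forming bonds come at that point? At the transition state the two forming bonds stand, on average, at 33% of their change in bond order; under 40% counts as early and over 60% as late, so it is early; the per cent of the stretch measures something else, the place on the way.

The path runs in one stage.

Return to the pairs C4 with C8 and O3 with C5: 76% into the stretch of the path in which the bonds change, the electronic energy at B3LYP-D3(BJ)/def2-SVP in the gas phase stands at 1.8 kcal/mol below the complex of the two partners; C4-C8 is 1.89 Å long (bond order 0.72), O3-C5 is 1.62 Å long (0.83).

The path goes on beyond the point at 76% of that stretch: the energy there is still 35.3 kcal/mol above the minimum at the product end of the path. In the calculation, the step as a whole comes with a -37.1 kcal/mol reaction energy between the minima at the two ends of the path, in electronic energy at B3LYP-D3(BJ)/def2-SVP in the gas phase.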